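Which bonds have to be made and broken in this step: `C[n:9]1[n:5][n:3][c:6](-c2ccc(-c3cccc(C(F)(F)F)c3)o2)[n:1]1>>C[N-:9][N+:1]#[C:6]c1ccc(-c2cccc(C(F)(F)F)c2)o1.[N:5]#[N:3]`?

Two bonds break, C6-N3 and N9-N5, and the drawing shows no bond forming between atoms that were apart. The step drawn here, read from left to right, is a loss of dinitrogen from a 2-substituted tetrazole to a nitrile imine.

The tetrazole of the reactant is a five-membered ring of four nitrogens and one carbon. Its atoms run N9, N5, N3, C6, N1, and N1 is bonded back to N9. N9 carries a methyl group. C6 carries a furan ring, attached through a furan carbon next to the oxygen. The other carbon next to that oxygen carries a phenyl ring with a trifluoromethyl group in the meta position. N1, N3 and N5 carry no substituent.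

Now look at the right-hand side. The pair N5 and N3 is the dinitrogen of the products, with N5-N3 drawn as a triple bond. The other product holds an open chain of three atoms: C6, N1 and N9. In that chain C6-N1 is drawn as a triple bond, and N1 bears a formal positive charge. N9 bears a formal negative charge and is joined to N1 by a single bond.

Each barrier stands above the reactant at its lowest located minimum; nothing was optimised in a solvent model: the gas-phase geometries are kept, and the energy in such a model is computed on them as they are; the barriers told here are electronic energies, all at B3LYP-D3(BJ)/def2-SVP. The barrier of this step is 43.8 kcal/mol in the gas phase, 45.7 kcal/mol in a conductor-like polarizable continuum model of toluene: the change of medium shifts the barrier by +1.9 kcal/mol. Across the 274 steps counted in this class, the same change of medium shifts the barrier by +1.7 kcal/mol in the median, and by +0.6 kcal/mol to +2.0 kcal/mol in eight of ten; this step, itself counted, lies within that span. Where a further step of this class comes in, add 1.7 kcal/mol to the value in the gas phase, and the result estimates that step's barrier in the conductor-like model of toluene, in most cases within 1.1 kcal/mol, the span's greatest distance from the median; the margin tells how well the one medium's barrier can stand in for the other's, nothing on the continuum model's accuracy; with 1.1 kcal/mol of margin on 1.7 kcal/mol, eight cases of ten share the sign of the shift, while its size runs from +0.6 kcal/mol to +2.0 kcal/mol. Taking this step as the case, 43.8 kcal/mol plus 1.7 kcal/mol is 45.5 kcal/mol, while the conductor-like model of toluene gives 45.7 kcal/mol, so that 0.2 kcal/mol lies between the two, inside the margin; without the 1.7 kcal/mol of the rule the gap is 1.9 kcal/mol.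

How often such an estimate holds was counted on some computed cases of the class; for further cases it may hold less often.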